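In `C[C:1](=O)[OH:8].C=[C:7]=[CH:3]C>>C=[C:7]([OH:8])[C@H:3](C)[C:1](C)=O` the bonds to be made are C1-C3 and O8-C7, and the bond to be broken is C1-O8. This step is classed by the bonds that change in it: a carbon-carbon bond forms, a carbon-oxygen bond forms, a carbon-oxygen bond breaks and a carbon-carbon double bond becomes a single bond; the other members are steps that start from two molecules, taken from a public data set and computed anew, that share this pattern. Membership goes by the changing bonds and by which of them share an atom, not by what else the molecules bear; the largest member has 10 non-hydrogen atoms. One molecule, `C[C:1](=O)[OH:8]`, is acetic acid: its carboxyl carbon C1 bears a methyl group, a doubly bonded oxygen and the hydroxyl oxygen O8. The other molecule, `C=[C:7]=[CH:3]C`, is an allene with a methyl group at one end. Its central carbon C7 carries one double bond to a terminal methylene group and another to C3, and C3 bears one hydrogen and a methyl group. The reacting atoms are thus C1 and O8 of the acid and C3 and C7 of the allene, and at the saddle point they form a ring of four atoms. C3-C7 drops to a single bond. The product, `C=[C:7]([OH:8])[C@H:3](C)[C:1](C)=O`, is a ketone and an enol in one molecule. Its C1 is now a ketone carbon, bearing a methyl group and a doubly bonded oxygen and joined to C3. C3 is a stereocentre with the configuration as drawn, and C7 now bears the hydroxyl group. On geometries from B3LYP-D3(BJ)/def2-SVP throughout: electronic energies in the gas phase, with barriers from the separated molecules. At M06-2X/def2-TZVP this step's barrier is 58.1 kcal/mol, at ωB97M-V/def2-TZVP 55.7 kcal/mol: a move by -2.4 kcal/mol. That move has a median of -2.8 kcal/mol in its class (179 steps computed alike) and runs from -4.1 kcal/mol to -1.7 kcal/mol in eight of ten: this step lies inside that span. For a next step of this class computed alike, add the class's median to its barrier at M06-2X/def2-TZVP and allow 1.3 kcal/mol either way for the barrier at ωB97M-V/def2-TZVP: the sum lay that near in eight of ten or more of the steps counted. If nothing is added, this step's barrier at M06-2X/def2-TZVP is 2.4 kcal/mol off the one at ωB97M-V/def2-TZVP; with the median added the sum reads 55.3 kcal/mol and misses by 0.4 kcal/mol: within the allowance. The 179 steps counted include this step.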